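`C[CH2:1][NH:5][CH:7](C)[CH2:6]C`

Let us start with the ring of five atoms that the reacting centres form at the saddle point: C1, H1, C6, C7 and N5. We walk round it on the board. H1 sits on C1, C1 is bonded to N5, N5 to C7, and C7 carries the methylene carbon C6 of an ethyl group. The ring is completed where H1 meets C6.

The reactant is `C[CH2:1][NH:5][CH:7](C)[CH2:6]C`, a secondary amine with an ethyl group on one side of the nitrogen and a branched four-carbon group on the other. In this step C1-H1 breaks, C7-C6 breaks, and C6-H1 forms. The ethyl group on C7 thus departs with a hydrogen taken from across the nitrogen, and we draw it as ethane, `C[CH3:6]`. What stays is `C/[CH:1]=[NH+:5]\[CH-:7]C`, drawn with a positive formal charge on N5 and a negative one on C7. C1-N5 rises to a double bond in the drawing.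

Now the energies, and for those we need a convention: what follows is electronic energy at B3LYP-D3(BJ)/def2-SVP in the gas phase wherever nothing else is named, with each barrier counted from the minimum at the reactant end of the path. All stationary points of the path were optimised there; the remaining levels are single points on those structures.

What do we want to know? How high is the barrier of this step? How much of that number belongs to the dispersion term? And what does the barrier become when we go to another level with another basis set?

We take the shifts ahead of the barriers. For the dispersion term we find that at B3LYP-D3(BJ)/def2-SVP, in electronic energy, the D3(BJ) dispersion term moves the barrier, counted from the minimum at the reactant end of the path, by 0.2 kcal/mol, which counts as about the same. Next we turn to the remaining level, and in electronic energy in the gas phase, the change from B3LYP-D3(BJ)/def2-SVP to ωB97M-V/def2-TZVP//B3LYP-D3(BJ)/def2-SVP raises the barrier, counted from the minimum at the reactant end of the path, by 8.0 kcal/mol.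

With both shifts on the board we write the barriers themselves beside them, in that order of levels: with the saddle point and the minima on both sides kept as optimised at B3LYP-D3(BJ)/def2-SVP, the barrier in electronic energy above the minimum at the reactant end of the path in the gas phase comes to 75.8 kcal/mol at B3LYP-D3(BJ)/def2-SVP, 76.0 kcal/mol at B3LYP/def2-SVP and 83.9 kcal/mol at ωB97M-V/def2-TZVP.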